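Begin at the reactant end of the path, before any bond has started to change. You have one molecule there, `O=[N+]([O-])c1cccc(C[CH2:6][C:8](=O)[CH:4]=[N+:5]=[N-:7])c1`. The whole step, as drawn, is `O=[N+]([O-])c1cccc(C[CH2:6][C:8](=O)[CH:4]=[N+:5]=[N-:7])c1>>[N:7]#[N:5].O=[N+]([O-])c1cccc(C[CH2:6][CH:4]=[C:8]=O)c1`. As drawn, from left to right, this step is a Wolff rearrangement.

What are you looking at in that reactant? It is a diazo ketone, and the best way in is from the nitrogen end. N7 is the terminal nitrogen, with a formal negative charge. N5 is the central nitrogen, with a formal positive charge. C4 is the diazo carbon, and besides N5 and C8 it carries one hydrogen. C8 is the carbonyl carbon: it holds its oxygen by a double bond, and its third neighbour is C6.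

What sits on C6? Two hydrogens and a chain. C6 is a methylene carbon, bonded to a second methylene carbon that has no label, and that carbon is bonded to a benzene ring. The ring bears a nitro group, meta to the chain. No ring carbon is bonded directly to C6, and the nitro group, the ring and the unlabelled methylene appear unchanged on both sides of the arrow.

Now go to the other end of the path. Two molecules stand there: dinitrogen, `N#N`, and a ketene, `O=[N+]([O-])c1cccc(C[CH2:6][CH:4]=[C:8]=O)c1`.

Which bonds have to change to get from one end to the other? C4-N5 breaks, and N5 departs with N7 as dinitrogen. C6-C8 breaks as well. C6-C4 forms, a new bond, and this is how the methylene carbon C6 passes from the carbonyl carbon to the diazo carbon. That makes one bond that forms and two that break, in the same step.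

And the bonds that stay in place? C8-C4, single in the reactant, rises to a double bond. N5-N7, double as drawn in the reactant, rises to a triple bond. Now read the chain outward from the ring. In the reactant you pass the unlabelled methylene, C6, C8 and C4. In the ketene you pass the unlabelled methylene, C6, C4 and C8. C4 keeps its hydrogen, and C8 keeps its oxygen and stands at the end of the chain.

Counted from the minimum at the reactant end of the path, the energies are electronic, at B3LYP-D3(BJ)/def2-SVP in the gas phase; how far a bond has come is measured by the share made of its change in Wiberg bond order from end to end of the path. The barrier comes to 44.1 kcal/mol, the reaction energy to -23.3 kcal/mol. The saddle point has C6-C4 at 2.22 Å (bond order 0.19), C6-C8 at 1.60 Å (bond order 0.78) and C4-N5 at 2.14 Å (bond order 0.23). There the three forming and breaking bonds have come 40% of their way on the mean; in its class, 106 steps computed alike, the median is 40% and eight of ten lie between 39% and 41%: this step lies at that median. These steps split at their median reaction energy, -23.2 kcal/mol: the more downhill half has its saddle points at a median of 40%, the other half at 40%: within a point of each other: in this class the two halves do not part; this step is of the more downhill half. Beside two other classes computed alike, from the most downhill on, each with its median reaction energy and the median of how far the bonds have come at its saddle points: 263 steps of the kind a 1,3-dipolar cycloaddition of an azomethine ylide to an alkene: -43.1 kcal/mol, 26%; this step's own class, 106 steps: -23.2 kcal/mol, 40%; 328 steps of the kind a loss of dinitrogen from a 2,5-disubstituted tetrazole to a nitrile imine: +20.2 kcal/mol, 68%. Within one point of the median of this step's class: there lie eight of ten or more of its steps, and so much a next step of the class has to allow for. On the same geometries the more reliable ωB97M-V/def2-TZVP gives this step a barrier of 35.1 kcal/mol and a reaction energy of -33.1 kcal/mol. At ωB97M-V/def2-TZVP the median reaction energy for this step's class would be about -33 kcal/mol in place of -23.2 kcal/mol. At ωB97M-V/def2-TZVP the median reaction energy for the 1,3-dipolar cycloaddition of an azomethine ylide to an alkene would be about -52 kcal/mol in place of -43.1 kcal/mol.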